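Look at the step as drawn, class: `[nH]1c(=O)c(c(OC[CH:3]=[CH2:9])[c:1]c1CN(C)C)-c1ccccc1>>O=c1[nH]c(CN(C)C)[c:1]2[C@H:3]([CH2:9])COc2c1-c1ccccc1`. What sits on or next to the reacting atoms? C1 is the ring carbon that bears the radical, and its two ring neighbours carry the allyl ether oxygen and the dimethylaminomethyl group. C3 is the inner alkene carbon of the allyl group, joined to the methylene next to that oxygen, and C9 is the terminal methylene end.

Which bonds change? C3-C1 forms, and C9-C3 drops to a single bond, which leaves the radical on C9. The drawing shows a five-membered ring closure by an aryl radical on an allyl group.

What would you expect from these structures? The forecaster reasoned that the radical at C1 would be highly reactive, since the ring pi system should not stabilise its in-plane orbital. The forecaster argued that trading an alkene pi bond for a strong carbon-carbon sigma bond should release much energy, so the transition state should be early and the barrier small. The forecaster expected the free energy to add a penalty for frozen rotation about the chain bonds. The forecaster reasoned that the forming bond should stay long at an early transition state, though the ring constraint should keep it from being extreme.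

So what do you find at the transition state? The optimised structure has C3-C1 at 2.36 Å at the saddle point and C9-C3 measuring 1.34 Å in the transition state. The guess of 2.32 Å for C3-C1 was 0.04 Å too short. For comparison, the reactant has C9-C3 of length 1.32 Å at the path's reactant end. In the product you read C3-C1 measuring 1.52 Å at the end of the path and C9-C3 measuring 1.49 Å at the product end of the path.

How high is the climb? Barriers count from the minimum at the start of the path, as gas-phase free energy (low modes after Grimme, at 298 K and 1 atm). A neural network potential named OrbMol v2 yielded the energies and structures. This step has a barrier of 3.7 kcal/mol. The blind forecast of 6.5 kcal/mol for the barrier came out 2.8 kcal/mol too high. And where does the step end? You arrive at a -35.8 kcal/mol reaction energy, from the first minimum to the last. The path started from a single starting conformer. The potential aims to copy ωB97M-V in def2-TZVPD.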